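A: Begin with what the forecaster could see: the drawn structures, the list of changing bonds, the method and the medium. It saw no number of the calculation. The reactant is `CO[C:7](=[O:8])[CH:2]=[O:9]`, and the whole step reads `CO[C:7](=[O:8])[CH:2]=[O:9]>>[O+:9]#[C-:2].C[O+]=[C-:7][OH:8]`.

B: What do the drawings alone say?

A: H2 sits on C2 in the reactant and on O8 in the product. C2-H2 breaks, O8-H2 forms, and C7-C2 breaks. On the product side stand `[C-:2]#[O+:9]` and `C[O+]=[C-:7][OH:8]`. The reacting atoms C2, H2, O8 and C7 form a ring of four atoms at the saddle point.

B: How did the forecaster arrive at a barrier?

A: The forecaster reasoned from related decarbonylations of glyoxal-type compounds that give hydroxycarbenes. It reasoned that the methoxy group would stabilise the developing carbene centre at C7, so the barrier should be somewhat lower than in those cases. The forecaster thought also that a pure functional with a small basis would tend to underestimate barriers.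

B: And the geometry?

A: The forecaster expected C7-C2 to be stretched well beyond a single bond, with the carbon monoxide unit nearly formed. It reasoned that the C2-H2 bond of a formyl-like fragment would be weak, so the hydrogen should be somewhat beyond the middle of its transfer. The forecaster expected O8-H2 to be longer there than a finished hydroxyl bond.

B: What look of the transition state did that suggest?

A: The forecaster judged the step to be endothermic, so the transition state should look like the products. With the carbon-carbon bond expected to be largely broken and the hydrogen expected to be beyond the middle, the forecaster concluded that the transition state would be late.

The saddle point and the energies at B97-D3/def2-mSVP are those of the data set of Grambow, Pattanaik and Green: electronic energies in the gas phase, each side as the set optimised it, the molecules of a side together as one complex. The set checked that the motion of the imaginary mode fits the bonds that change and reports no path followed down from the saddle point. Bond orders (Wiberg, IAO basis) and IAO charges are ours, at B3LYP-D3(BJ)/def2-SVP on the set's geometries, as is any energy named at that level.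

B: Take the carbon-carbon bond. What does it measure?

A: The optimised structures show C7-C2 measuring 1.54 Å in the reactant and C7-C2 measuring 2.07 Å at the transition state. On that distance, the forecast of 2.10 Å for C7-C2 was 0.03 Å too long, which counts as a hit.

B: Now the hydrogen. Where does it stand between C2 and O8?

A: On the side it leaves, the calculation has C2-H2 measuring 1.11 Å in the reactant and C2-H2 measuring 1.40 Å at the transition state. On the side that receives it, the saddle point shows O8-H2 measuring 1.24 Å, beside O8-H2 measuring 0.99 Å in the products' complex. The blind forecast of 1.30 Å for O8-H2 at the transition state was 0.06 Å too long, which counts as a hit.

B: Does the hydrogen's charge differ between the two pictures?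

A: The charges give a charge of 0.11 e on H2 in the reactant and a charge of 0.28 e on H2 at the transition state. For the carbene carbon they give a charge of 0.46 e on C7 in the reactant and a charge of 0.23 e on C7 at the transition state.

B: How high is the saddle point?

A: At our own check, in a sentence apart, there is a barrier of 60.9 kcal/mol above the reactant at B3LYP-D3(BJ)/def2-SVP//B97-D3/def2-mSVP. The data set's energies come as a reaction energy of 45.5 kcal/mol. For the way back there is a reverse barrier of 12.3 kcal/mol above the products' complex. The forward climb comes out as a barrier of 57.9 kcal/mol above the reactant. Against that figure, the blind forecast of 50.0 kcal/mol for the barrier was 7.9 kcal/mol too low.

B: Lengths alone do not say how far a bond has changed. What do the bond orders give?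

A: In bond orders, the saddle point has an O8-H2 bond order of 0.39 at the transition state, and the bond order of C7-C2 at the transition state, 0.47, and that of C2-H2, 0.46, are about the same. As shares of each bond's change: O8-H2 has made 51% of its change in bond order at the transition state, C7-C2 has made 53% of its change in bond order, and C2-H2 has made 52% of its change in bond order.

B: And the three set side by side?

A: O8-H2, C7-C2 and C2-H2 are about equally far along at the transition state, with a synchronicity of 0.99 at the transition state. The three forming and breaking bonds have made 52% of their change in bond order on average at the transition state.

B: That leaves the question of the transition state's look.

A: On its position, the blind forecast that the transition state would be late does not hold: this is a central transition state.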